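Two bonds are at stake in `C/[C:4]([CH3:2])=[CH:9]/[CH:8]=[N:3]/c1ccccc1>>C[C:4](=[CH2:2])/[CH:9]=[CH:8]\[NH:3]c1ccccc1`: H2-N3 forms and H2-C2 breaks. The hydrogen H2 leaves the methyl carbon C2 and ends up on the nitrogen N3. The drawing asks for a reshuffle along the chain as well: C2-C4 rises to a double bond, C4-C9 drops to a single bond, C9-C8 rises to a double bond and C8-N3 drops to a single bond. The other methyl group on C4 just comes along for the ride.

Now make the kind of change a synthetic chemist makes all the time, and swap the group on nitrogen: `C/[C:4]([CH3:2])=[CH:9]/[CH:8]=[N:3]/C1CC1>>C[C:4](=[CH2:2])/[CH:9]=[CH:8]\[NH:3]C1CC1`. Phenyl in one reaction, cyclopropyl in the other, and the rest of the molecule stays as it was. The swap is not somewhere out on the edge of the molecule. The group is attached straight to N3, the atom that picks up the hydrogen.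

That leaves three plain questions. How high is the barrier for each member? What do the two transition states look like when set side by side? Where does each reaction end?

For the energies, unless something else is named, an energy here is an electronic energy at ωB97M-V/def2-TZVP on geometries from B3LYP-D3(BJ)/def2-SVP in the gas phase, and a barrier is counted from the reactant at its lowest located minimum. In the calculation, from the cyclopropyl member to the phenyl member the barrier in electronic energy above the reactant at its lowest located minimum at ωB97M-V/def2-TZVP//B3LYP-D3(BJ)/def2-SVP in the gas phase goes down by 3.5 kcal/mol, from 32.4 kcal/mol to 28.9 kcal/mol.

Now the transition states. To read those structures, charges are IAO charges and bond orders are Wiberg bond orders in the IAO basis, at B3LYP-D3(BJ)/def2-SVP. The group stands on N3. The next bond to ask about is H2-N3, and then H2-C2. How far has each of them come in the two members, and what charge do H2 and C2 carry? The two members are about the same in the share of its change in bond order that H2-N3 has made, the share of its change in bond order that H2-C2 has made, the charge on H2 and the charge on C2, all at the transition state.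

Within the phenyl member, how do the two bonds stand against each other? At the transition state of the phenyl member, H2-C2 and H2-N3 are about equally far along. And where on the path does the saddle point sit? The transition state is central in both members.

That leaves the atom that carries the group. The optimised structures have N3 with a charge of -0.27 e at the transition state of the cyclopropyl member, and N3 with a charge of -0.25 e at the transition state of the phenyl member.

On to the end of the step, with the product in hand. Here the reaction energy in electronic energy between the separate, relaxed molecules of the two sides at ωB97M-V/def2-TZVP//B3LYP-D3(BJ)/def2-SVP in the gas phase for the cyclopropyl member, 5.8 kcal/mol, is higher than that for the phenyl member, 2.3 kcal/mol.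

Back to the two barriers for a final look: the barrier in electronic energy above the reactant at its lowest located minimum at B3LYP-D3(BJ)/def2-SVP in the gas phase for the cyclopropyl member, 28.6 kcal/mol, is higher than that for the phenyl member, 25.1 kcal/mol.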